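The bonds that have to be made and broken stand in this drawing: `CC(C)C/[CH:5]=[CH:10]/[CH:4]=[CH:7]\[CH:6]=[CH:1]/[CH:8]=[CH2:2]>>CC(C)C[C@@H:5]1[CH2:2]\[CH:8]=[CH:1]/[CH:6]=[CH:7]\[CH:4]=[CH:10]/1`. The one bond to make is C2-C5, joining the two ends of the tetraene. None of the links of the chain is cut outright; the double bonds shift along it instead. On the left the double bonds are C5-C10, C4-C7, C1-C6 and C2-C8, and each of these four drops to a single bond. C8-C1, C6-C7 and C4-C10 are single on the left, and each rises to a double bond. C5 carries the branched alkyl group on both sides of the arrow and ends up as a ring carbon with one hydrogen. C2 starts as the methylene end of the chain and stays a methylene, now inside the ring. Counting round the product from C5 through C2, C8, C1, C6, C7, C4 and C10 gives an eight-membered ring with three double bonds and that one side chain.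

The step drawn here, read from left to right, is an 8 pi electrocyclic ring closure of an octatetraene. The barrier is counted from the lowest conformer of the tetraene; the reactant end of the computed path is a coiled form of the chain that lies above that conformer, so a height counted from that end is smaller and is not the barrier of the reaction.

Anyone planning to use this step has plain questions. How high is the barrier at the level that found the geometry? How far does that number differ when the same structures are rescored at other levels? And what happens to the reaction energy on each of them?

The structures come from one optimisation: the saddle point and the minima on both sides were located at B3LYP-D3(BJ)/def2-SVP, and each other level named below is a single point on those geometries. What follows is electronic energy at B3LYP-D3(BJ)/def2-SVP in the gas phase, with each barrier counted from the reactant at its lowest located minimum, wherever nothing else is named. For the step the calculation gives a barrier of 12.7 kcal/mol at B3LYP-D3(BJ)/def2-SVP in the gas phase, in electronic energy, above the reactant at its lowest located minimum. The eight-membered ring comes out with a reaction energy of -7.4 kcal/mol at B3LYP-D3(BJ)/def2-SVP in the gas phase, in electronic energy, between the reactant and the product, each at its lowest located minimum. These two numbers are the reference for every shift below.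

Take the basis set next. On those geometries the step comes out with a barrier of 12.2 kcal/mol at B3LYP-D3(BJ)/6-31G(d)//B3LYP-D3(BJ)/def2-SVP in the gas phase, in electronic energy, above the reactant at its lowest located minimum. For the ring the same geometries bring a reaction energy of -7.2 kcal/mol at B3LYP-D3(BJ)/6-31G(d)//B3LYP-D3(BJ)/def2-SVP in the gas phase, in electronic energy, between the reactant and the product, each at its lowest located minimum. From B3LYP-D3(BJ)/def2-SVP to B3LYP-D3(BJ)/6-31G(d)//B3LYP-D3(BJ)/def2-SVP the barrier, counted from the reactant at its lowest located minimum, moves by 0.5 kcal/mol: the two values count as about the same; both barriers are in electronic energy in the gas phase.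

Then comes another functional on that same basis set. On the same geometries the step shows a barrier of 14.5 kcal/mol at M06-2X/6-31G(d)//B3LYP-D3(BJ)/def2-SVP in the gas phase, in electronic energy, above the reactant at its lowest located minimum. On the product side those geometries bring a reaction energy of -12.1 kcal/mol at M06-2X/6-31G(d)//B3LYP-D3(BJ)/def2-SVP in the gas phase, in electronic energy, between the reactant and the product, each at its lowest located minimum. From B3LYP-D3(BJ)/def2-SVP to M06-2X/6-31G(d)//B3LYP-D3(BJ)/def2-SVP the barrier, counted from the reactant at its lowest located minimum, rises by 1.8 kcal/mol; both barriers are in electronic energy in the gas phase.

The remaining level differs from the geometry's own in both functional and basis set. On those geometries the step carries a barrier of 13.1 kcal/mol at PBE0-D3(BJ)/def2-TZVP//B3LYP-D3(BJ)/def2-SVP in the gas phase, in electronic energy, above the reactant at its lowest located minimum. For the ring the same geometries yield a reaction energy of -9.9 kcal/mol at PBE0-D3(BJ)/def2-TZVP//B3LYP-D3(BJ)/def2-SVP in the gas phase, in electronic energy, between the reactant and the product, each at its lowest located minimum. From B3LYP-D3(BJ)/def2-SVP to PBE0-D3(BJ)/def2-TZVP//B3LYP-D3(BJ)/def2-SVP the barrier, counted from the reactant at its lowest located minimum, moves by 0.4 kcal/mol: the two values count as about the same; both barriers are in electronic energy in the gas phase.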